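All the forecaster had to go on was the drawing of the step, the list of bonds that change, and the level and medium asked for; it saw no number from the calculation. The step as drawn is `C[O:1][C@@H:4](O)[C@H:9]1C[C:8]1(C)C>>C[O:1][C@H:9]1C[C:8](C)(C)[C@@H:4]1O`.

On the left, C4 carries the methoxy oxygen O1 and a hydroxy group, and it is attached to C9 of a three-membered ring. C8 is the ring carbon with the two methyl groups, and a methylene carbon completes that ring. On the right, O1 is bonded to C9, and C4, still with its hydroxy group, is bonded to C8, so the ring now has four members. Two bonds form, C8-C4 and C9-O1. Two bonds break, C8-C9 and C4-O1.

The forecaster pictured one concerted exchange in which O1 and C8 would each bridge C4 and C9. It reasoned that such an exchange would get no help from a new pi system. It expected the ring bond C8-C9 to stretch readily. The two methyl groups should help C8 carry positive charge. The hydroxy group on C4 should donate into the orbital that O1 leaves empty. The forecaster concluded that the barrier would stay below that of an unactivated hydrocarbon case.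

For the geometry, the forecaster reasoned that C8-C9 would stay fairly short because the ring should open only partly before C8 starts bonding to C4. It expected C8-C4 to be the longer of the two, with C8 still closer to where it started. The forecaster judged that all four bonds would be partial at once. With no strong drive in either direction, the saddle point should lie central on the path.

How high is the climb? The level is ωB97M-V/def2-TZVP//B3LYP-D3(BJ)/def2-SVP in the gas phase and the energies are given in electronic energy, unless something else is named; a barrier is counted from the minimum at the reactant end of the path. Keeping the structures of the saddle point and of the minima on both sides as B3LYP-D3(BJ)/def2-SVP gave them, the barrier in electronic energy above the minimum at the reactant end of the path in the gas phase is 79.9 kcal/mol at B3LYP-D3(BJ)/def2-SVP, 90.9 kcal/mol at M06-2X/def2-TZVP and 88.1 kcal/mol at ωB97M-V/def2-TZVP. The blind forecast of 42.0 kcal/mol for the barrier in electronic energy above the minimum at the reactant end of the path at ωB97M-V/def2-TZVP//B3LYP-D3(BJ)/def2-SVP in the gas phase was 46.1 kcal/mol too low. For the whole step, the calculation gives a reaction energy of -2.9 kcal/mol in electronic energy between the minima at the two ends of the path at ωB97M-V/def2-TZVP//B3LYP-D3(BJ)/def2-SVP in the gas phase.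

Now the ring bond that has to open. The computed path has C8-C9 at 1.52 Å at the reactant end of the path and C8-C9 at 1.94 Å at the transition state. The forecast of 1.85 Å for C8-C9 was 0.09 Å too short, which counts as a hit.

The bond that closes the new ring comes next. The optimised structure has C8-C4 at 2.53 Å, and the path ends with C8-C4 at 1.57 Å at the product end of the path. The blind forecast of 2.05 Å for C8-C4 at the transition state was 0.48 Å too short.

The oxygen has its own two bonds to account for. The bond it leaves shows C4-O1 at 1.41 Å at the reactant end of the path and C4-O1 at 2.44 Å at the transition state. The bond it makes shows C9-O1 at 2.07 Å and C9-O1 at 1.40 Å at the product end of the path.

How far has each bond come at the top of the climb? By bond order is meant the Wiberg bond order in the IAO basis, by charge the IAO charge, at B3LYP-D3(BJ)/def2-SVP. The bond order of C4-O1 at the transition state, 0.12, is smaller than that of C8-C9, 0.39. Of the two bonds that form, the bond order of C8-C4 at the transition state, 0.20, and that of C9-O1, 0.23, are about the same. On the moving oxygen, the calculation has O1 with a charge of -0.39 e at the reactant end of the path and O1 with a charge of -0.64 e at the transition state. Turning to progress, C4-O1 has made 91% of its change in bond order, and C8-C9 has made 59% of its change in bond order. For the new bonds, C8-C4 has made 21% of its change in bond order, and C9-O1 has made 21% of its change in bond order. Along the path the bonds change in one stage. On average the four forming and breaking bonds stand at 48% of their change in bond order at the transition state. The blind forecast that the transition state would be central holds: the saddle point is central.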